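`CC(=O)[N-:9]/[N+:1](C)=[N:7]/C(F)F.FC(F)[C:2]#[CH:4]`

The ring of five reacting atoms at the saddle point is N9, N1, N7, C2 and C4: three nitrogens from one molecule and two carbons from the other, in the step drawn as `CC(=O)[N-:9]/[N+:1](C)=[N:7]/C(F)F.FC(F)[C:2]#[CH:4]>>CC(=O)[N:9]1[N:1](C)[N:7](C(F)F)[C:2](C(F)F)=[CH:4]1`. The step drawn here, read from left to right, is a 1,3-dipolar cycloaddition of an azimine to an alkyne.

The left side can be read atom by atom. In `CC(=O)[N-:9]/[N+:1](C)=[N:7]/C(F)F` a chain of three nitrogens runs from N9, which bears the acetyl group and a formal negative charge, through N1, which bears a methyl group and a formal positive charge, to N7, which bears a difluoromethyl group and is drawn doubly bonded to N1. In `[CH:4]#[C:2]C(F)F` a triple bond joins C2, which bears the second difluoromethyl group, to C4, which bears a hydrogen. Two bonds form, N7-C2 and N9-C4, so the two ends of the nitrogen chain close onto the two carbons. N7-N1 drops to a single bond, and C2-C4 becomes the double bond of the right side. The product `CC(=O)[N:9]1[CH:4]=[C:2](C(F)F)[N:7](C(F)F)[N:1]1C` is a five-membered ring with the formal charges gone; N7 and C2 are neighbours there, each bearing a difluoromethyl group, and the acetyl group remains on N9.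

The saddle point and the minima on both sides were optimised at B3LYP-D3(BJ)/def2-SVP, and every other level named below is a single point on those geometries. How high does the saddle point stand above the two molecules? How far does that figure differ from level to level? Energies are given in electronic energy at B3LYP-D3(BJ)/def2-SVP in the gas phase, unless something else is named, and a barrier is counted from the separated molecules.

The shifts come first. One level changes the basis set alone: going from B3LYP-D3(BJ)/def2-SVP to B3LYP-D3(BJ)/def2-TZVP//B3LYP-D3(BJ)/def2-SVP, in electronic energy in the gas phase, raises the barrier, counted from the separated molecules, by 6.3 kcal/mol. Another changes the functional on the same basis set: going from B3LYP-D3(BJ)/def2-SVP to PBE0-D3(BJ)/def2-SVP//B3LYP-D3(BJ)/def2-SVP, in electronic energy in the gas phase, moves the barrier, counted from the separated molecules, by 0.8 kcal/mol, which counts as about the same. Two levels remain, each with another functional and another basis set. For the one, going from B3LYP-D3(BJ)/def2-SVP to M06-2X/6-31G(d)//B3LYP-D3(BJ)/def2-SVP, in electronic energy in the gas phase, raises the barrier, counted from the separated molecules, by 2.6 kcal/mol. For the other, going from B3LYP-D3(BJ)/def2-SVP to ωB97X-D/6-311+G(d,p)//B3LYP-D3(BJ)/def2-SVP, in electronic energy in the gas phase, raises the barrier, counted from the separated molecules, by 6.9 kcal/mol.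

Now the barriers themselves, in the same order. The reference point is a 3.7 kcal/mol barrier in electronic energy above the separated molecules at B3LYP-D3(BJ)/def2-SVP in the gas phase. The change of basis set gives a 10.0 kcal/mol barrier in electronic energy above the separated molecules at B3LYP-D3(BJ)/def2-TZVP//B3LYP-D3(BJ)/def2-SVP in the gas phase. The change of functional gives a 2.9 kcal/mol barrier in electronic energy above the separated molecules at PBE0-D3(BJ)/def2-SVP//B3LYP-D3(BJ)/def2-SVP in the gas phase. Of the remaining two levels, the one gives a 6.3 kcal/mol barrier in electronic energy above the separated molecules at M06-2X/6-31G(d)//B3LYP-D3(BJ)/def2-SVP in the gas phase. The other gives a 10.6 kcal/mol barrier in electronic energy above the separated molecules at ωB97X-D/6-311+G(d,p)//B3LYP-D3(BJ)/def2-SVP in the gas phase.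

What of the step as a whole, from the two molecules on the left to the ring on the right? The calculation arrives at a reaction energy in electronic energy between the separate, relaxed molecules of the two sides at B3LYP-D3(BJ)/def2-SVP in the gas phase that comes to -74.9 kcal/mol. In the same order of levels, the next entry is a reaction energy in electronic energy between the separate, relaxed molecules of the two sides at B3LYP-D3(BJ)/def2-TZVP//B3LYP-D3(BJ)/def2-SVP in the gas phase that comes to -64.2 kcal/mol. After it stands a reaction energy in electronic energy between the separate, relaxed molecules of the two sides at PBE0-D3(BJ)/def2-SVP//B3LYP-D3(BJ)/def2-SVP in the gas phase that comes to -84.0 kcal/mol. Then comes a reaction energy in electronic energy between the separate, relaxed molecules of the two sides at M06-2X/6-31G(d)//B3LYP-D3(BJ)/def2-SVP in the gas phase that comes to -78.8 kcal/mol. The series closes with a reaction energy in electronic energy between the separate, relaxed molecules of the two sides at ωB97X-D/6-311+G(d,p)//B3LYP-D3(BJ)/def2-SVP in the gas phase that comes to -74.4 kcal/mol.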